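Exam question: trace the step `CCOC(=O)[C@:1](CC)([C:7](=[O:9])[O-:5])[N+:6](=O)[O-]>>CCOC(=O)[C:1](CC)=[N+:6]([O-])[O-].[C:7](=[O:9])=[O:5]` from the reactant end of its path to the product end, and state where its transition state lies and how high its barrier is.

Answer: the bond to be broken is C7-C1, and the drawing shows none to be made. C1-N6 rises to a double bond, and O5-C7 rises to a double bond as well, while the double bond from N6 to oxygen drops to a single bond. In the reactant `CCOC(=O)[C@:1](CC)([C:7](=[O:9])[O-:5])[N+:6](=O)[O-]`, C1 is a carbon with four groups on it: an ethyl group, an ethyl ester group, the nitro group through N6, and the carboxylate C7, which bears O5 and O9. The formal charges are a negative O5, a positive N6 and a negative oxygen on N6, which leaves the anion one negative charge overall. On the product side stand two species. In `CCOC(=O)[C:1](CC)=[N+:6]([O-])[O-]`, C1 keeps the ethyl group and the ester group and is joined to N6 by a double bond; N6 bears a positive charge and two negative oxygens, so this species carries the one negative charge overall. The other species, `[O:9]=[C:7]=[O:5]`, is carbon dioxide, built from C7, O5 and O9, with both oxygens double-bonded to C7.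

As drawn, from left to right, this step is a loss of carbon dioxide from a nitroacetate anion. The path has a single stage.

To follow the path, a convention is needed. Energies are given in electronic energy at B3LYP-D3(BJ)/ma-def2-SVP (with p functions on hydrogen) in a conductor-like polarizable continuum model of water and a barrier is counted from the minimum at the reactant end of the path, unless something else is named; the geometries were optimised in that medium too. Bond orders are Wiberg bond orders in the IAO basis.

The bond to watch along the path is C7-C1, which joins the carboxylate to C1. On the computed path, once 2% of the stretch of the path in which the bonds change lies behind, the electronic energy at B3LYP-D3(BJ)/ma-def2-SVP (with p functions on hydrogen) in a conductor-like polarizable continuum model of water has come to 2.4 kcal/mol above the minimum at the reactant end of the path; C7-C1 measures 1.64 Å (bond order 0.78).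

C7-C1 stays the bond to look at. Then, on the same path, once 48% of that stretch lies behind, the energy has come to 7.9 kcal/mol; C7-C1 measures 2.04 Å (bond order 0.40).

In the calculation, the path goes on beyond the point at 48% of that stretch: the energy there is still 8.8 kcal/mol above the minimum at the product end of the path. The calculation gives a -0.9 kcal/mol reaction energy at B3LYP-D3(BJ)/ma-def2-SVP (with p functions on hydrogen) in a conductor-like polarizable continuum model of water, in electronic energy, between the minima at the two ends of the path.

By which point has C7-C1 made half of its change? C7-C1 has made half of its change by 47% of the stretch of the path in which the bonds change.

Where does the transition state lie? The transition state lies at 54% of that stretch.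

How far has the bond change come there? Judged by how far the bond change has come at the transition state, 59% (under 40% early, over 60% late), the transition state is central; the per cent of the stretch says where it lies on the way, which is another measure.

How high is the barrier? The calculation gives a barrier of 8.0 kcal/mol at B3LYP-D3(BJ)/ma-def2-SVP (with p functions on hydrogen) in a conductor-like polarizable continuum model of water, in electronic energy, above the minimum at the reactant end of the path, and beside it stands a barrier of 11.9 kcal/mol at ωB97M-V/def2-TZVP//B3LYP-D3(BJ)/ma-def2-SVP (with p functions on hydrogen) in a conductor-like polarizable continuum model of water, in electronic energy, above the minimum at the reactant end of the path. This step's reaction energy is better taken from ωB97M-V/def2-TZVP, which on the same geometries gives +2.1 kcal/mol. In electronic energy the step is therefore uphill, not downhill.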